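Notes to self on one step, drawn with its labels: `CC(C)(C)[C:4](/[CH:2]=[N:8]/C)=[CH:3]/[O:1][C:6](C)=O>>CC(C)(C)/[C:4](=[CH:2]/[N:8](C)[C:6](C)=O)[CH:3]=[O:1]`.

The forecaster pictured the acetyl carbon C6 sliding from O1 over to N8 at the far end of the chain. The step drawn here, read from left to right, is a 1,5-shift of an acyl group from oxygen to nitrogen.

Reading the left side atom by atom helps me here. O1 sits on C3 and carries the acetyl group through C6. C3 is double-bonded to C4. C4 bears the tert-butyl group and is singly bonded to C2, and C2 is double-bonded to N8, which bears a methyl group. So the chain runs N8, C2, C4, C3, O1, with the acetyl group on one end of it in the reactant and on the other end in the product. On the right side N8 carries its methyl group, C2 and C6, which makes an amide nitrogen. C3 and O1 now form an aldehyde. No hydrogen moves, and both sides hold the same atoms. N8-C6 forms and O1-C6 breaks. Along the chain the drawing shifts the double bonds: C2-C4 rises to a double bond, C3-O1 rises to a double bond, N8-C2 drops to a single bond and C4-C3 drops to a single bond.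

The forecaster reasoned that all of this would run as one cyclic event, with C6 held between a departing oxygen and an incoming nitrogen. It reasoned that the imine nitrogen would be a weak nucleophile, which would keep the barrier from being very low. The forecaster argued that the product would pay this back strongly, since an amide should be a much better acyl acceptor than an enol oxygen. An aldehyde conjugated with the new enamide should also be more stable than an enol acetate conjugated with an imine. From so strongly downhill a step the forecaster expected a transition state sitting midway between the two ends. Both bonds at C6 should then be partial bonds of similar length. The forecaster thought O1-C6 should be stretched somewhat more than the forming N8-C6 was short, because the leaving oxygen would already be on its way to a carbonyl oxygen. The forecaster concluded with a figure for the barrier of the unassisted shift in the gas phase.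

Now the calculation, geometry ahead of energy, which is the order I want for later. The saddle point of this step has a single imaginary frequency of 303i cm-1. Of the stretching of the two forming and breaking bonds in the imaginary mode, N8-C6 makes up 80%.

Take the nitrogen side of C6. The product end of the path has an N8-C6 distance of 1.41 Å at the product end of the path, and the optimised saddle point has an N8-C6 distance of 1.83 Å at the transition state. The forecast of 1.90 Å for N8-C6 was 0.07 Å too long, which counts as a hit.

Then the oxygen side of C6. The path opens with an O1-C6 distance of 1.38 Å at the reactant end of the path, and the saddle point has an O1-C6 distance of 1.54 Å at the transition state. The forecast of 2.00 Å for O1-C6 was 0.46 Å too long.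

Next come charges and bond orders. By bond order is meant the Wiberg bond order in the IAO basis, by charge the IAO charge, at B3LYP-D3(BJ)/def2-SVP. At the nitrogen the calculation has -0.27 e on N8 at the reactant end of the path, beside -0.17 e on N8 at the transition state. At the acetyl carbon it has 0.54 e on C6 at the reactant end of the path, beside 0.51 e on C6 at the transition state. At the oxygen it has -0.32 e on O1 at the reactant end of the path, beside -0.35 e on O1 at the transition state.

For the two bonds at the acetyl carbon, the saddle point has an N8-C6 bond order of 0.47 and an O1-C6 bond order of 0.69. In the chain come a C2-C4 bond order of 1.20 and a C3-O1 bond order of 1.23. Beside them come an N8-C2 bond order of 1.66 and a C4-C3 bond order of 1.55.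

How far along is the whole thing? N8-C6 has made 42% of its change in bond order, and O1-C6 has made 30% of its change in bond order. On average the two forming and breaking bonds stand at 36% of their change in bond order, with a synchronicity of 0.84 at the transition state. The blind forecast that the transition state would be central does not hold: this is an early transition state.

That leaves the energies. What follows is free energy (harmonic, 1 atm) at PBE0-D3(BJ)/def2-SVP on geometries from B3LYP-D3(BJ)/def2-SVP in the gas phase wherever nothing else is named, with each barrier counted from the reactant at its lowest located minimum. The step as a whole has a reaction energy in free energy (harmonic, 1 atm) between the separate, relaxed molecules of the two sides at PBE0-D3(BJ)/def2-SVP//B3LYP-D3(BJ)/def2-SVP in the gas phase that comes to -6.1 kcal/mol.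

Two continuum checks are worth keeping in these notes. Going from the gas phase to the SMD (solvation model based on density) continuum model of toluene at B3LYP-D3(BJ)/def2-SVP, in electronic energy, lowers the barrier, counted from the reactant at its lowest located minimum, by 2.1 kcal/mol. Going from the gas phase to the SMD (solvation model based on density) continuum model of acetonitrile at B3LYP-D3(BJ)/def2-SVP, in electronic energy, lowers the barrier, counted from the reactant at its lowest located minimum, by 3.8 kcal/mol.

Last, the height of the barrier across the methods. The barrier in free energy (harmonic, 1 atm) above the reactant at its lowest located minimum in the gas phase, always with the saddle point and the minima on both sides as optimised at B3LYP-D3(BJ)/def2-SVP, comes to 15.4 kcal/mol at B3LYP-D3(BJ)/def2-SVP, 17.2 kcal/mol at M06-2X/def2-TZVP, 15.5 kcal/mol at ωB97X-D/6-311+G(d,p), 16.5 kcal/mol at ωB97X-D/def2-TZVP and 14.1 kcal/mol at PBE0-D3(BJ)/def2-SVP. The blind forecast of 24.0 kcal/mol for the barrier in free energy (harmonic, 1 atm) above the reactant at its lowest located minimum at PBE0-D3(BJ)/def2-SVP//B3LYP-D3(BJ)/def2-SVP in the gas phase was 9.9 kcal/mol too high.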